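The methoxycarbonyl member: `COC(=O)[C:1]1=[CH:7][CH:5]=[CH:4][CH2:6][S:2]1>>COC(=O)[C:1](/[CH:7]=[CH:5]\[CH:4]=[CH2:6])=[S:2]`. The cyclobutyl member: `C1CC([C:1]2=[CH:7][CH:5]=[CH:4][CH2:6][S:2]2)C1>>C1CC([C:1](=[S:2])/[CH:7]=[CH:5]\[CH:4]=[CH2:6])C1`.

One class holds both reactions shown: taken from left to right as drawn, either one is a six-electron ring opening of a 2H-thiopyran, in which the bond from sulfur to the saturated ring carbon breaks, to an open-chain thiocarbonyl compound with a cis middle double bond.

Both reactions share one core: the left-hand side of each is a six-membered ring of five carbon atoms and one sulfur atom, with two carbon-carbon double bonds. The ring runs S2, C1, C7, C5, C4, C6 and closes back to S2, with its double bonds at C1-C7 and C4-C5. The right-hand side of each reaction is an open chain of these atoms in the same sequence, with S2 and C6 at its two ends. The S2-C6 bond breaks. S2-C1 rises to a double bond, C6-C4 rises to a double bond, and C5-C7 rises to a double bond. C4-C5 drops to a single bond, and C7-C1 drops to a single bond. The one group changed is the substituent on C1: a methoxycarbonyl group in the methoxycarbonyl member, a cyclobutyl group in the cyclobutyl member. On the left-hand side this group sits on C1, the ring carbon bonded to S2 and C7. On the right-hand side it sits on C1 as well, which is there the thiocarbonyl carbon, and so it stands directly on an atom whose bonds change.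

Structures are not part of the comparison: reactants and products are the gas-phase ones in both media; both reaction energies are defined alike: the difference between the reactant and the product, each at its lowest located minimum, with the left-hand side subtracted; what is compared throughout is the electronic reaction energy at B3LYP-D3(BJ)/def2-SVP; reaction energies are ranked with their signs, the more negative being the lower, and not ranked at 1.0 kcal/mol or less apart. The reaction energies in the gas phase are 19.2 kcal/mol (the methoxycarbonyl member) and 14.3 kcal/mol (the cyclobutyl member); the two differ by 4.9 kcal/mol, with the cyclobutyl member the lower. The methoxycarbonyl member has a reaction energy of 19.3 kcal/mol in a conductor-like polarizable continuum model of toluene, the cyclobutyl member one of 13.9 kcal/mol; the difference comes to 5.4 kcal/mol, and the lower value belongs to the cyclobutyl member. Subtracting the methoxycarbonyl member's reaction energy from the cyclobutyl member's gives the energy of a formal exchange: the cyclobutyl member's reaction forwards, the methoxycarbonyl member's backwards. On going from the gas phase to the conductor-like model of toluene the reaction energy of the methoxycarbonyl member shifts by +0.1 kcal/mol, the one of the cyclobutyl member by -0.4 kcal/mol; the difference between the two changes by 0.5 kcal/mol, from -4.9 kcal/mol to -5.4 kcal/mol. For 222 pairs from 205 reactions of the class, this change of medium shifts a reaction energy by 0.7 kcal/mol and the difference within a pair by 0.3 kcal/mol, median sizes; in eight pairs out of ten the difference changes by at most 0.6 kcal/mol; of 181 pairs with a lower member in the gas phase, that member is still the lower in the conductor-like model of toluene in 177, the other one in none, and the call is too close in 4; that count includes this pair. For a pair of the class that was not counted, no correction is applied: the difference in the gas phase is taken over in the conductor-like model of toluene, and eight times out of ten that misses by 0.6 kcal/mol or less; of the 181 ranked pairs the ranking survives in 177; the 0.3 kcal/mol of a difference compares with 0.7 kcal/mol for a reaction energy on its own: at least double; agreement between the two settings is counted; the accuracy of the continuum model is a separate matter. This pair: a change of 0.5 kcal/mol in the difference, within the 0.6 kcal/mol that covers eight pairs in ten; the ranking is the same both times: the cyclobutyl member lies lower in the gas phase and in the conductor-like model of toluene.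

How often such an estimate holds was counted on some computed cases of the class; for further cases it may hold less often.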